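`C[C:2](=[O:7])[NH:8][CH2:1]O`

On the carbonyl carbon C2 of the amide `C[C:2](=[O:7])[NH:8][CH2:1]O` sit a methyl group, the oxygen O7 and the nitrogen N8. N8 carries one hydrogen and the methylene carbon C1, and C1 carries two hydrogens and a hydroxyl group. The step leads to the isomer `[H]/[N:8]=[C:2](\C)[O:7][CH2:1]O`. The steps of one class all share one pattern of changing bonds between the same elements; in this step a carbon-oxygen bond forms, a carbon-nitrogen bond breaks, a carbon-nitrogen single bond becomes a double bond and a carbon-oxygen double bond becomes a single bond; the members are steps that start from one molecule, taken from two public data sets and computed anew. Of a structure only the changing bonds, and which of them have an atom in common, decide on membership; 10 non-hydrogen atoms is the largest member's size.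

Which atom changes its partner? C1 does: C1-N8 breaks and C1-O7 forms.

What happens between C2 and its two heteroatoms? C2-N8 rises to a double bond and C2-O7 drops to a single bond.

What shape do the reacting atoms take at the saddle point? C1, C2, O7 and N8 form a ring of four atoms there, with each of N8 and O7 lying between C1 and C2.

What is new in the product? An imidate ester group, with O7 as the link between C2 and C1, and N8 bearing one hydrogen beside its double bond to C2.

Gas phase, electronic energies, barriers from the minimum at the reactant end of the path; the geometries come from B3LYP-D3(BJ)/def2-SVP. This step's barrier is 64.2 kcal/mol at B3LYP-D3(BJ)/def2-SVP and 66.1 kcal/mol at ωB97M-V/def2-TZVP: it moves by +1.9 kcal/mol. The class's own record, 122 steps computed alike: a median move of -1.3 kcal/mol, eight of ten from -2.6 kcal/mol to +2.0 kcal/mol: this step lies inside that span. A median move of -1.3 kcal/mol is less than the scatter around it: the allowance counts for more than the median; what carries over to a next step computed alike is the barrier at B3LYP-D3(BJ)/def2-SVP plus the class's median, with an allowance of 3.3 kcal/mol, as an estimate of the barrier at ωB97M-V/def2-TZVP: in the class itself that held for eight of ten or more of the steps. Left as it stands, this step's 64.2 kcal/mol at B3LYP-D3(BJ)/def2-SVP lies 1.9 kcal/mol from its barrier at ωB97M-V/def2-TZVP; once the median is added the distance is 3.2 kcal/mol (the sum: 62.9 kcal/mol): within the allowance; for this one step adding the median widens the miss. The 122 steps counted include this step.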